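The bonds to be made in `O=[C:2]=[CH2:1].FC[C:8]#[CH:4]>>O=[C:2]1[CH2:1][C:8](CF)=[CH:4]1` are C1-C8 and C2-C4. Nothing is drawn as broken outright, yet two bonds of the starting molecules change: C1-C2 drops to a single bond, and C4-C8, a triple bond on the left, stands as a double bond on the right. The ketene `[CH2:1]=[C:2]=O` brings the methylene carbon C1 and the carbonyl carbon C2, which keeps its oxygen. The alkyne `[CH:4]#[C:8]CF` brings the terminal carbon C4, which carries one hydrogen, and the internal carbon C8, which carries the fluoromethyl group. C1 has its two hydrogens on both sides of the arrow, and the side chain with its fluorine takes no part in the bonds that change. Reading round the ring of the product `O=[C:2]1[CH:4]=[C:8](CF)[CH2:1]1` from the carbonyl carbon gives C2, C1, C8, C4 and then C2 again, so a four-membered ring closes, with its one double bond between C8 and C4 and the oxygen outside the ring on C2.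

The step drawn here, read from left to right, is a [2+2] cycloaddition of a ketene with an alkyne to a cyclobutenone.

The structures alone leave the energies open. How high is the saddle point between the two molecules and the ring? What energy separates the two sides? And how far do these numbers differ from one level to the next?

The saddle point and the minima on both sides were optimised at B3LYP-D3(BJ)/def2-SVP, and every other level named below is a single point on those structures. Unless something else is named, an energy here is an electronic energy at B3LYP-D3(BJ)/def2-SVP in the gas phase, and a barrier is counted from the separated molecules. For the step as drawn, the calculation finds a 24.2 kcal/mol barrier in electronic energy above the separated molecules at B3LYP-D3(BJ)/def2-SVP in the gas phase. The energy balance of the step comes to a -44.4 kcal/mol reaction energy in electronic energy between the separate, relaxed molecules of the two sides at B3LYP-D3(BJ)/def2-SVP in the gas phase.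

The next level keeps the functional of the optimisation and exchanges its basis set. This single point yields a 21.2 kcal/mol barrier in electronic energy above the separated molecules at B3LYP-D3(BJ)/6-31G(d)//B3LYP-D3(BJ)/def2-SVP in the gas phase. For the two sides it has a -46.8 kcal/mol reaction energy in electronic energy between the separate, relaxed molecules of the two sides at B3LYP-D3(BJ)/6-31G(d)//B3LYP-D3(BJ)/def2-SVP in the gas phase. In electronic energy in the gas phase, the change from B3LYP-D3(BJ)/def2-SVP to B3LYP-D3(BJ)/6-31G(d)//B3LYP-D3(BJ)/def2-SVP lowers the barrier, counted from the separated molecules, by 3.0 kcal/mol.

Two levels remain, and both carry another functional, each with its own basis set. The single point at M06-2X/6-311+G(d,p) comes next. Its result for the saddle point is a 31.3 kcal/mol barrier in electronic energy above the separated molecules at M06-2X/6-311+G(d,p)//B3LYP-D3(BJ)/def2-SVP in the gas phase. The balance of the two sides stands at a -39.3 kcal/mol reaction energy in electronic energy between the separate, relaxed molecules of the two sides at M06-2X/6-311+G(d,p)//B3LYP-D3(BJ)/def2-SVP in the gas phase. In electronic energy in the gas phase, the change from B3LYP-D3(BJ)/def2-SVP to M06-2X/6-311+G(d,p)//B3LYP-D3(BJ)/def2-SVP raises the barrier, counted from the separated molecules, by 7.1 kcal/mol.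

The remaining single point uses M06-2X/def2-TZVP. For the saddle point it yields a 32.1 kcal/mol barrier in electronic energy above the separated molecules at M06-2X/def2-TZVP//B3LYP-D3(BJ)/def2-SVP in the gas phase. The two sides then stand at a -38.2 kcal/mol reaction energy in electronic energy between the separate, relaxed molecules of the two sides at M06-2X/def2-TZVP//B3LYP-D3(BJ)/def2-SVP in the gas phase. In electronic energy in the gas phase, the change from B3LYP-D3(BJ)/def2-SVP to M06-2X/def2-TZVP//B3LYP-D3(BJ)/def2-SVP raises the barrier, counted from the separated molecules, by 7.9 kcal/mol.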